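`CN(C)[C:5]([O:2][CH2:9][C:7](c1ccccc1)=[CH2:3])=[S:8]`

S8-C3 has to be made and O2-C9 has to be broken in the step drawn as `CN(C)[C:5]([O:2][CH2:9][C:7](c1ccccc1)=[CH2:3])=[S:8]>>CN(C)[C:5](=[O:2])[S:8][CH2:3][C:7](c1ccccc1)=[CH2:9]`.

The step drawn here, read from left to right, is a [3,3] rearrangement of an O-allylic thiono compound to the S-allylic thiolo compound, drawn as one step.

What stands on the left? The reactant is `[CH2:3]=[C:7]([CH2:9][O:2][C:5](=[S:8])N(C)C)c1ccccc1`, one molecule with a thiocarbonyl group at its centre. S8 is the thiocarbonyl sulfur, joined to C5 by a double bond. O2 links C5 to the allylic unit through the methylene carbon C9. The double bond of that unit lies between C7 and the methylene end C3.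

What stands on the right? The product is `[CH2:9]=[C:7]([CH2:3][S:8][C:5](=[O:2])N(C)C)c1ccccc1`, again one molecule, and an isomer of the reactant. O2 is now the carbonyl oxygen on C5. S8 links C5 to the allylic unit through C3, and the methylene end of the double bond is C9.

Which bonds are new, and which are gone? S8-C3 forms, joining the sulfur to the carbon that was the methylene end of the double bond on the left. O2-C9 breaks, parting the oxygen from the allylic unit.

Which drawn bonds change between single and double? C5-O2 rises to a double bond, and S8-C5 drops to a single bond. In the allylic unit, C9-C7 rises to a double bond, and C7-C3 drops to a single bond.

What sits at the reacting atoms? C7 carries a phenyl group, C5 carries a dimethylamino group, and C3 and C9 each bear two hydrogens.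

The geometries, the harmonic frequencies and the energies all come from one level, B3LYP-D3(BJ)/def2-SVP in the gas phase; the class is one in which one molecule becomes another; the two reaction energies told here are taken between the reactant and the product, each at its lowest located minimum, as the product side's energy less the reactant side's; 298.15 K, every species an ideal gas at 1 atm. In electronic energy the reaction energy is -12.2 kcal/mol, in free energy -12.3 kcal/mol: this step's correction comes to -0.1 kcal/mol. This correction is made of -0.6 kcal/mol in zero-point energy and thermal enthalpy and +0.5 kcal/mol in the entropy term.

For the 14,077 computed steps of whatever class in which one molecule becomes another, the largest with 26 non-hydrogen atoms, the corrections centre on a median of 0.0 kcal/mol, with four in five between -1.7 kcal/mol and +2.8 kcal/mol; where no class is known, nothing is added to the electronic reaction energy; keep a margin of 2.8 kcal/mol.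

In this one class 344 steps are counted: median correction -1.0 kcal/mol, four fifths of them between -1.8 kcal/mol and -0.2 kcal/mol; this step lies over that range. The class's rule gives a further step's reaction energy in free energy as its electronic reaction energy less 1.0 kcal/mol, give or take 0.8 kcal/mol, that range's farthest reach from its median; it is the correction's spread that the margin measures: how accurate the reaction energy is at this level is another matter.

On this step the coarser rule adds nothing: -12.2 kcal/mol against -12.3 kcal/mol computed, 0.1 kcal/mol apart, inside the coarser rule's margin of 2.8 kcal/mol. Worked with the class's median, -12.2 kcal/mol less 1.0 kcal/mol comes to -13.2 kcal/mol, 0.9 kcal/mol from the computed -12.3 kcal/mol, outside the class's margin of 0.8 kcal/mol; of the two the rule by the count of molecules lands nearer.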